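Which bonds change in `C[N:4](C)[C@@:7]1(COc2ccccc2)[N:6]=[N:2]1>>C[N:4](C)[C:7]COc1ccccc1.[N:6]#[N:2]`, and what barrier does the calculation give for it?

The bonds to be broken are C7-N6 and C7-N2, and N6-N2, the link between the two nitrogens, rises to a triple bond. As drawn, from left to right, this step is a loss of dinitrogen from a diazirine to a carbene.

As drawn, the step has one reactant and two products. Take the reactant first, `C[N:4](C)[C@@:7]1(COc2ccccc2)[N:6]=[N:2]1`. Its ring has three members: C7, N6 and N2. N6 and N2 are joined to each other by a double bond, and each has a single bond to C7. Neither nitrogen of the ring carries a substituent, so each has just C7 and the other ring nitrogen as neighbours. C7 is the one carbon of the ring, bears no hydrogen and carries two substituents outside the ring. One is the dimethylamino group, attached through N4. The other is a phenoxymethyl group, attached through its methylene carbon, and an oxygen links that carbon to an unsubstituted phenyl ring. No formal charge is drawn on any atom of the reactant or of the products.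

With C7-N6 and C7-N2 broken, the ring is open and N6 and N2 leave as dinitrogen, `N#N`. The other product is the carbene `C[N:4](C)[C:7]COc1ccccc1`. What is new in it stands at C7, which now has just two neighbours: N4 and the methylene carbon. N4 still carries its two methyl groups, and the phenoxy group still stands on the methylene carbon.

On geometries from B3LYP-D3(BJ)/def2-SVP throughout: electronic energies in the gas phase, with barriers from the reactant at its lowest located minimum. From B3LYP-D3(BJ)/def2-SVP to B3LYP-D3(BJ)/def2-TZVP this step's barrier goes from 16.3 kcal/mol to 13.5 kcal/mol: by -2.8 kcal/mol. Of its class 56 steps are computed alike: for them that move has a median of -4.4 kcal/mol, and eight of ten lie between -5.3 kcal/mol and -3.3 kcal/mol: this step lies over the upper end of that span. The barrier at B3LYP-D3(BJ)/def2-SVP with the class's median added came within 1.1 kcal/mol of the barrier at B3LYP-D3(BJ)/def2-TZVP in eight of ten or more of these steps: allow for as much on a next step of the class. This step's own sum, 11.9 kcal/mol, misses its barrier at B3LYP-D3(BJ)/def2-TZVP by 1.6 kcal/mol: more than the allowance; taken as it is, the barrier at B3LYP-D3(BJ)/def2-SVP misses that at B3LYP-D3(BJ)/def2-TZVP by 2.8 kcal/mol; this step is one of the 56 steps counted.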